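`COC(=O)[N-:9]/[N+:7](C)=[N:4]/C.FC(F)(F)[C:2]#[CH:1]>>COC(=O)[N:9]1[N:7](C)[N:4](C)[CH:1]=[C:2]1C(F)(F)F`

`C/[N:4]=[N+:7](\C)[N-:9]C.FC(F)(F)[C:2]#[CH:1]>>C[N:4]1[N:7](C)[N:9](C)[C:2](C(F)(F)F)=[CH:1]1`

One class holds both reactions shown: taken from left to right as drawn, either one is a 1,3-dipolar cycloaddition of an azimine to an alkyne.

Notes to self, so I can read this pair cold. Both members share the alkyne on the left-hand side: C1 carries a hydrogen, C2 carries the trifluoromethyl group. Both also share the nitrogen chain N4, N7, N9 of the azimine, with a methyl group on N4 and one on N7, N4 and N7 joined by a double bond, a formal plus charge on N7 and a formal minus charge on N9. The right-hand side of each member is one molecule, a five-membered ring of N4, N7, N9, C2 and C1. What it has that the left-hand side lacks: two new bonds, N4-C1 and N9-C2, which close the ring. What is gone: one bond of the double bond N4-N7, which drops to a single bond, and one of the three bonds between C1 and C2, which is a double bond in the ring. The formal charges on N7 and N9 are gone as well. The changed group is the one on N9. In the methoxycarbonyl member N9 bears a methoxycarbonyl group through its carbonyl carbon; in the methyl member N9 bears a methyl group. On the left-hand side that group sits directly on N9, an atom whose bonds change, at the end of the chain. On the right-hand side it sits on the same atom, now a ring atom bonded to C2, and so next to C2, the ring carbon with the trifluoromethyl group.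

Lower means further towards the negative; at 1.0 kcal/mol or less apart, two reaction energies are too close to call; the four numbers rest on the structures optimised at B3LYP-D3(BJ)/def2-SVP; what is compared throughout is the electronic reaction energy in the gas phase; a reaction energy is, for both members, the difference between the separate, relaxed molecules of the two sides, left-hand side subtracted from right-hand side.

The methoxycarbonyl member has a reaction energy of -64.0 kcal/mol at M06-2X/def2-TZVP, the methyl member one of -58.0 kcal/mol, so that the methoxycarbonyl member lies 6.0 kcal/mol lower.

At ωB97M-V/def2-TZVP the methoxycarbonyl member shows a reaction energy of -66.4 kcal/mol, the methyl member one of -60.1 kcal/mol; the methoxycarbonyl member's reaction energy is the lower of the two, by 6.3 kcal/mol.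

On paper, the methyl member's reaction forwards and the methoxycarbonyl member's backwards add up to an exchange, whose energy is the methyl member's reaction energy less the methoxycarbonyl member's.

The shifts from M06-2X/def2-TZVP to ωB97M-V/def2-TZVP are -2.4 kcal/mol (the methoxycarbonyl member) and -2.1 kcal/mol (the methyl member); the difference between the two changes by 0.3 kcal/mol, from +6.0 kcal/mol to +6.3 kcal/mol.

In this class, where 590 pairs of 390 reactions are counted, the median shift of a reaction energy is 2.8 kcal/mol in size, the median change of a difference 0.3 kcal/mol; eight in ten differences change by 0.7 kcal/mol or less; 488 pairs can be ranked at M06-2X/def2-TZVP, and at ωB97M-V/def2-TZVP the ranking is unchanged in 459, reversed in none and lost, as too close, in 29; this pair is one of the pairs counted for the class.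

If a further pair from the class is to be judged, the difference at M06-2X/def2-TZVP serves as the estimate at ωB97M-V/def2-TZVP, to within 0.7 kcal/mol eight times out of ten; in 459 of the 488 ranked pairs the lower member stays the same; single reaction energies are shifted at least twice as much, 2.8 kcal/mol against 0.3 kcal/mol in the median; what is measured is the change of level, not the error of either level.

For this pair the rule is off by 0.3 kcal/mol, a miss within the 0.7 kcal/mol that covers eight pairs in ten; the ranking is the same both times: the methoxycarbonyl member lies lower at M06-2X/def2-TZVP and at ωB97M-V/def2-TZVP.

How often such an estimate holds was counted on some computed cases of the class; for further cases it may hold less often.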